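In `C/[N+:4]([O-:5])=[CH:9]/C#N.CS(=O)(=O)[C:8]#[N:6]>>CS(=O)(=O)[C:8]1=[N:6][C@@H:9](C#N)[N:4](C)[O:5]1` two bonds have to be made, C9-N6 and O5-C8, and nothing has to be broken outright: C9-N4 drops to a single bond and N6-C8 drops to a double bond. One molecule is a nitrone. Its nitrogen, N4, carries a methyl group and a formal positive charge, and it is double-bonded to C9 and single-bonded to O5, the oxygen with the formal negative charge. C9 carries one hydrogen and a cyano group. The other molecule is methanesulfonyl cyanide: a sulfur with two oxygens and a methyl group on it is bonded straight to C8, and C8 is triple-bonded to N6. O5 and N6 are bare ends, with no group of their own. What is new in the product is a neutral ring of five atoms, made up of O5, C8, N6, C9 and N4, in which C8 now bears O5, and C9 now bears N6 and has become a stereocentre.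

Of this reaction's class 32 reactions are computed by us and summarised on a card (the numbers of one class's reactions, counted together); each is, as drawn, a 1,3-dipolar cycloaddition of a nitrone to a nitrile; they all pair a nitrone with a cyanoformate ester, a carbamoyl cyanide, a sulfonyl cyanide or an N,N-disubstituted cyanamide. At ωB97M-V/def2-TZVP//B3LYP-D3(BJ)/def2-SVP in the gas phase, all energies are electronic; a barrier counts from the separated molecules. The barriers on the card centre on a median of 7.8 kcal/mol and, for eight of ten, stay between 3.2 kcal/mol and 12.9 kcal/mol. The card's test on itself: each member is left out in turn and given the median of the others; the mean absolute error is 3.6 kcal/mol, and 19% of the estimates lie within two kcal/mol. This reaction's own estimate, made without it, is 7.4 kcal/mol. This reaction's calculated barrier is 10.2 kcal/mol. Of the card's barriers eight in ten fill a range, and this one lies inside it. At 2.8 kcal/mol too low, the estimate's miss is smaller than the card's mean error of 3.6 kcal/mol. At the saddle point, C9-N6 spans 1.98 Å to 2.14 Å over the card's middle eight tenths, is estimated at 2.06 Å and calculated at 2.13 Å; O5-C8 spans 1.76 Å to 1.98 Å over the card's middle eight tenths, is estimated at 1.83 Å and calculated at 1.76 Å.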